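The bonds to be made and broken are named by the atom labels of this reaction: `C[Si](C)(C)Oc1cc[c:3](-[c:8]2[n:2][o:6][c:1](=O)[o:4]2)cn1>>C[Si](C)(C)Oc1cc[c:3]([N:2]=[C:8]=[O:4])cn1.O=[C:1]=[O:6]`. The step drawn here, read from left to right, is a loss of carbon dioxide from a dioxazolone to an isocyanate (the Lossen type).

C3-N2 forms, and it is the one new bond between atoms that start apart. Three bonds break: C3-C8, N2-O6 and C1-O4. C8-O4 rises to a double bond. O6-C1 rises to a double bond as well.

The starting molecule is a pyridine with two substituents. The carbon beside the ring nitrogen carries a trimethylsilyloxy group, and the reacting carbon C3 stands para to that carbon. C3 bears the dioxazolone through C3-C8. The dioxazolone is a five-membered ring made up of C8, N2, O6, C1 and O4. In that ring, C8 has a double bond to N2 and a single bond to O4, and its third neighbour is C3. N2 has two neighbours, C8 and O6. C1 is a carbonyl carbon set between O6 and O4, and its carbonyl oxygen carries no label. None of the reacting atoms in the five-membered ring bears a hydrogen or a substituent of its own, apart from the pyridine on C8.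

In the product, the pyridine carbon C3 bears N2, and the new isocyanate group runs from N2 through C8 to O4, with double bonds on both sides of C8. The second product is carbon dioxide, built from C1, O6 and the carbonyl oxygen. The trimethylsilyloxy group is drawn in the product as it is in the reactant.

The geometries come from B3LYP-D3(BJ)/def2-SVP; the barriers, electronic energies in the gas phase, count from the reactant at its lowest located minimum. This step's barrier reads 49.2 kcal/mol at M06-2X/def2-TZVP and 44.4 kcal/mol at ωB97M-V/def2-TZVP, a move by -4.8 kcal/mol. The 132 steps of its class computed alike show -4.2 kcal/mol in the median for that change, eight of ten between -4.8 kcal/mol and -3.6 kcal/mol: this step lies at the lower edge of that span. A next step of this class computed alike: its barrier at M06-2X/def2-TZVP plus the class's median, give or take 0.6 kcal/mol, is what to expect at ωB97M-V/def2-TZVP: it held in eight of ten or more of these steps. For this step the sum is 45.0 kcal/mol and the barrier at ωB97M-V/def2-TZVP 44.4 kcal/mol: 0.6 kcal/mol apart, within the allowance.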